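What does the transition state of `C=C/[CH:5]=[N+:3](\C)[CH2-:9].CCO[C:7]#[CH:2]>>C=C[C@@H:5]1[N:3](C)[CH2:9][C:7](OCC)=[CH:2]1` look like, and how high is its barrier?

On seeing these structures the forecaster thought of polarity, and it reasoned that the flow of charge between the reacting ends would shape the transition state. As drawn, from left to right, this step is a 1,3-dipolar cycloaddition of an azomethine ylide to an alkyne.

Let us read the drawing before going on. Partner A is `C=C/[CH:5]=[N+:3](/[CH2-:9])C`, which bears N3, C5 and C9, and partner B is `[CH:2]#[C:7]OCC`, which bears C2 and C7. N3 is bonded to C5, C9 and a methyl group. C5 carries a vinyl group, and C9 is a bare methylene end. On the alkyne, C7 carries the ethoxy group and C2 a hydrogen. Two bonds form, C5-C2 and C9-C7, and they close a five-membered ring.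

Now follow the forecast. The forecaster reasoned that the ethoxy group would push electron density onto C2 and leave C7 as the electrophilic carbon. It judged that C9, with no substituent, would be the most nucleophilic carbon of the ylide. It thought that the vinyl group on C5 would delocalise charge and dampen that end. From this the forecaster expected charge transfer to run mainly through C9-C7. It expected an uneven transition state, with C9-C7 the shorter forming bond and C5-C2 the longer.

The height of the barrier needed a separate argument. The forecaster argued that partner A and partner B would both be electron-rich, which would give a mediocre orbital match. It reasoned that the alkyne would have to bend and that the bending would cost energy. Vinyl conjugation should also stabilise partner A and make it costly to disrupt. It inferred a figure for the barrier from these costs and from the reactivity that a ylide should have.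

Last, the forecaster pictured long forming bonds and partners that keep most of their reactant shape. It reasoned that a strongly exothermic ring closure should make the saddle point early.

Now take the calculation, one question at a time. Energies are given in electronic energy with zero-point energy at ωB97M-V/def2-TZVP//B3LYP-D3(BJ)/def2-SVP in the gas phase and a barrier is counted from the separated molecules, unless something else is named. Starting from the pair already in contact, the calculation finds a 4.5 kcal/mol barrier at ωB97M-V/def2-TZVP//B3LYP-D3(BJ)/def2-SVP in the gas phase, in electronic energy with zero-point energy, above the complex of the two partners. For the whole climb the computed value is a 0.8 kcal/mol barrier at ωB97M-V/def2-TZVP//B3LYP-D3(BJ)/def2-SVP in the gas phase, in electronic energy with zero-point energy, above the separated molecules. The blind forecast of 14.0 kcal/mol for the barrier in electronic energy with zero-point energy above the separated molecules at ωB97M-V/def2-TZVP//B3LYP-D3(BJ)/def2-SVP in the gas phase turned out 13.2 kcal/mol too high.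

Beyond the top lies the ring, with a reaction energy of -89.1 kcal/mol at ωB97M-V/def2-TZVP//B3LYP-D3(BJ)/def2-SVP in the gas phase, in electronic energy with zero-point energy, between the separate, relaxed molecules of the two sides. Back at the saddle point, the two partners can be examined apart, and the electronic distortion energy of partner B at B3LYP-D3(BJ)/def2-SVP in the gas phase, 6.1 kcal/mol, is larger than that of partner A, 3.8 kcal/mol. The same geometry also yields an electronic interaction energy of -11.7 kcal/mol between the two distorted partners at the transition state at B3LYP-D3(BJ)/def2-SVP in the gas phase.

The forming bonds come next. The saddle point shows a C5-C2 distance of 2.66 Å at the transition state. The forecast of 2.50 Å for C5-C2 turned out 0.16 Å too short. The optimised structure also has a C9-C7 distance of 2.37 Å. The forecast of 2.20 Å for C9-C7 turned out 0.17 Å too short. The closed ring has a C5-C2 distance of 1.51 Å at the product end of the path and a C9-C7 distance of 1.50 Å.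

How far have the bonds come? The charges are IAO charges and the bond orders are of Wiberg's kind, in the IAO basis, at B3LYP-D3(BJ)/def2-SVP. The new bonds stand at C5-C2 with a bond order of 0.14 at the transition state and C9-C7 with a bond order of 0.20. The bonds of the old framework show C5-N3 with a bond order of 1.30, C2-C7 with a bond order of 2.55 and N3-C9 with a bond order of 1.33. In terms of progress, C5-C2 has made 13% of its change in bond order, and C9-C7 has made 20% of its change in bond order. On average the two forming bonds stand at 16% of their change in bond order, and the calculation reports a synchronicity of 0.81 at the transition state. The path has a single stage. The blind forecast that the transition state would be early holds: the saddle point is early.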